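What happens, bond by bond, in the step `COCS[C:3]([O:6][CH2:7][CH:5]=[CH2:9])=[S:1]>>COCS[C:3](=[O:6])[S:1][CH2:9][CH:5]=[CH2:7]`, and how high is its barrier?

S1-C9 has to form and O6-C7 has to break. As drawn, from left to right, this step is a [3,3] rearrangement of an O-allylic thiono compound to the S-allylic thiolo compound, drawn as one step. In the reactant, S1 is the sulfur doubly bonded to C3, and C3 also carries O6 and a second sulfur, which bears the methoxymethyl group. O6 holds the allyl group through its methylene carbon C7; C5 is the middle carbon of that group and C9 its terminal methylene. The second sulfur and its methoxymethyl group stay out of the bond changes as drawn. In the product, C9 is bonded to S1 and C7 has become the terminal methylene. Reading the two structures side by side, C3-O6 rises to a double bond, S1-C3 drops to a single bond, C7-C5 rises to a double bond and C5-C9 drops to a single bond. Three questions are open. Do these changes run in one stage? Which of the two bonds, S1-C9 or O6-C7, has come further at the transition state? And where does that point lie between reactant and product?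

By bond order is meant the Wiberg bond order in the IAO basis, by charge the IAO charge, at B3LYP-D3(BJ)/def2-SVP. The transition state, with a single imaginary frequency of 361i cm-1, has the reacting atoms in a ring of six atoms, in a boat shape. The calculation places the two bonds at 2.69 Å for S1-C9 and 1.91 Å for O6-C7 at the transition state. For scale, the breaking bond starts from O6-C7 at 1.45 Å at the reactant end of the path, and the forming bond ends as S1-C9 at 1.85 Å at the product end of the path. In bond order, the saddle point has an S1-C9 bond order of 0.25 at the transition state and an O6-C7 bond order of 0.41. S1-C9 stands at 26% of its change in bond order, and O6-C7 stands at 54% of its change in bond order. Along the path S1-C9 lags behind O6-C7, with a synchronicity of 0.65 at the transition state. The path runs in one stage. On average the two forming and breaking bonds stand at 40% of their change in bond order at the transition state, and the saddle point is early.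

What happens to the charge on O6, the atom that gives up C7? That oxygen carries -0.30 e on O6 at the reactant end of the path and -0.39 e on O6 at the transition state.

How high is the step, and where does it end? Unless something else is named, barriers are counted from the reactant at its lowest located minimum and given in electronic energy, in the gas phase, at ωB97M-V/def2-TZVP//B3LYP-D3(BJ)/def2-SVP. Computed, the step has a barrier of 28.6 kcal/mol at ωB97M-V/def2-TZVP//B3LYP-D3(BJ)/def2-SVP in the gas phase, in electronic energy, above the reactant at its lowest located minimum. It ends with a -16.2 kcal/mol reaction energy at ωB97M-V/def2-TZVP//B3LYP-D3(BJ)/def2-SVP in the gas phase, in electronic energy, between the reactant and the product, each at its lowest located minimum.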